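How high is the barrier for turning `[CH2:6]=[CH:5][CH2:9][O:10][c:8]1[cH:11][cH:3][cH:4]c(-c2c(F)c(F)c(F)c(F)c2F)c1` into `C=CC[C@@H]1C=CC(c2c(F)c(F)c(F)c(F)c2F)=CC1=O`, and how far does that number differ from one level of theory to the next?

Start with the bonds. C11-C6 forms and O10-C9 breaks, and those two are all that is made and broken outright. Around them the remaining bonds rearrange. C8-O10 rises to a double bond, and C9-C5 rises to a double bond, while C5-C6 drops to a single bond. In the ring that carries the oxygen, C11-C8 and C11-C3 each drop to a single bond, and C3-C4 rises to a double bond. C11 ends up bearing its hydrogen and the three-carbon chain, attached through C6, and C9 becomes the terminal carbon of that chain. The pentafluorophenyl ring stays on its ring carbon, and its own bonds are untouched.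

As drawn, from left to right, this step is a Claisen-type [3,3]-sigmatropic rearrangement of an allyl vinyl or allyl aryl ether, sulfide or amine.

At the saddle point, six of the labelled atoms form a ring in a boat shape, and a bond that changes lies outside that ring. The saddle point and the minima on both sides were optimised at B3LYP-D3(BJ)/def2-SVP, and every other level here is a single point on those geometries. Two questions are open. What does going to each other level do to the barrier? And how high is the barrier at each of them? For the energies, the level is B3LYP-D3(BJ)/def2-SVP in the gas phase and the energies are given in electronic energy, unless something else is named; a barrier is counted from the reactant at its lowest located minimum.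

Take the other levels one functional after another, and within a functional one basis set after another. In electronic energy in the gas phase, the change from B3LYP-D3(BJ)/def2-SVP to B3LYP/6-31G(d)//B3LYP-D3(BJ)/def2-SVP raises the barrier, counted from the reactant at its lowest located minimum, by 1.1 kcal/mol. Next, in electronic energy in the gas phase, the change from B3LYP-D3(BJ)/def2-SVP to PBE0-D3(BJ)/def2-TZVP//B3LYP-D3(BJ)/def2-SVP raises the barrier, counted from the reactant at its lowest located minimum, by 2.0 kcal/mol. Then, in electronic energy in the gas phase, the change from B3LYP-D3(BJ)/def2-SVP to ωB97X-D/def2-SVP//B3LYP-D3(BJ)/def2-SVP raises the barrier, counted from the reactant at its lowest located minimum, by 8.5 kcal/mol. For the last of the four, in electronic energy in the gas phase, the change from B3LYP-D3(BJ)/def2-SVP to ωB97X-D/def2-TZVP//B3LYP-D3(BJ)/def2-SVP raises the barrier, counted from the reactant at its lowest located minimum, by 6.5 kcal/mol.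

Now the barriers themselves, in the same order of levels. With the saddle point and the minima on both sides kept as optimised at B3LYP-D3(BJ)/def2-SVP, the barrier in electronic energy above the reactant at its lowest located minimum in the gas phase comes to 38.7 kcal/mol at B3LYP-D3(BJ)/def2-SVP, 39.7 kcal/mol at B3LYP/6-31G(d), 40.6 kcal/mol at PBE0-D3(BJ)/def2-TZVP, 47.2 kcal/mol at ωB97X-D/def2-SVP and 45.2 kcal/mol at ωB97X-D/def2-TZVP.

What about the two ends of the step, the ether on one side and the ring ketone on the other? The calculation arrives at a reaction energy in electronic energy between the separate, relaxed molecules of the two sides at B3LYP-D3(BJ)/def2-SVP in the gas phase that comes to 12.0 kcal/mol. For the same two minima there is a reaction energy in electronic energy between the separate, relaxed molecules of the two sides at B3LYP/6-31G(d)//B3LYP-D3(BJ)/def2-SVP in the gas phase that comes to 10.9 kcal/mol. Next stands a reaction energy in electronic energy between the separate, relaxed molecules of the two sides at PBE0-D3(BJ)/def2-TZVP//B3LYP-D3(BJ)/def2-SVP in the gas phase that comes to 11.1 kcal/mol. Then comes a reaction energy in electronic energy between the separate, relaxed molecules of the two sides at ωB97X-D/def2-SVP//B3LYP-D3(BJ)/def2-SVP in the gas phase that comes to 11.1 kcal/mol. The series closes with a reaction energy in electronic energy between the separate, relaxed molecules of the two sides at ωB97X-D/def2-TZVP//B3LYP-D3(BJ)/def2-SVP in the gas phase that comes to 10.2 kcal/mol.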